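`CCC/[C:4](C)=[S+:5]/[O-:7].CCOC(=O)[C:3]#[CH:6]`

C4-C3 and O7-C6 are the two bonds to be made in `CCC/[C:4](C)=[S+:5]/[O-:7].CCOC(=O)[C:3]#[CH:6]>>CCC[C@:4]1(C)[S:5][O:7][CH:6]=[C:3]1C(=O)OCC`, and as drawn, none is broken outright. As drawn, from left to right, this step is a 1,3-dipolar cycloaddition of a sulfine (a thiocarbonyl oxide) to an alkyne.

Take the left-hand side. What is the first molecule? It is a chain of three atoms, C4, S5 and O7. C4 is a carbon with a propyl group and a methyl group, joined to S5 by a double bond. S5 carries a formal positive charge and a single bond to O7, and O7 carries a formal negative charge.

What is the second molecule? It is an ethyl ester of a terminal alkyne: C3 and C6 are joined by a triple bond, C3 carries the ester group through its carbonyl carbon, and C6 carries a hydrogen.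

Which end meets which? As drawn, C3, the carbon with the ester group, bonds to C4. C6, the carbon with the hydrogen, bonds to O7. S5 gains no new partner: its two neighbours are still C4 and O7. C4-S5 drops to a single bond, and C3-C6 drops to a double bond.

What about the formal charges? The product is drawn with none, on S5 or on O7. New in the product is a five-membered ring of C4, S5, O7, C6 and C3, with the double bond between C3 and C6 inside it. C4 is now a drawn stereocentre, bearing the propyl group, the methyl group, S5 and C3.

B3LYP-D3(BJ)/def2-SVP, gas phase, for energies, geometries and harmonic frequencies alike; in this class two molecules meet at the saddle point, and both barriers count from the separated molecules. The energy that vibrations keep at absolute zero, the zero-point energy, differs between starting point and saddle point: that difference is added. A correction of +1.0 kcal/mol leads from 5.3 kcal/mol in electronic energy to 6.3 kcal/mol with zero-point energy. Four in five of 615 counted reactions of the class show a correction from +0.7 kcal/mol to +1.3 kcal/mol, median +1.0 kcal/mol. Among these reactions a correction of +1.0 kcal/mol brought the electronic barrier to the one with zero-point energy, within a margin of 0.3 kcal/mol, in at least four cases in five. 5.3 kcal/mol plus 1.0 kcal/mol makes 6.3 kcal/mol; computed: 6.3 kcal/mol; the gap, 0.0 kcal/mol, lies inside the margin. Oxidised sulfur needs a larger basis than def2-SVP. This step's electronic barrier is better taken from ωB97M-V/def2-TZVP, which on the same geometries gives 17.2 kcal/mol.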